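Which bonds have to be made and broken in `COC/[N:5]=[C:2](\C)[N-:6][N+:3]#[C:9]C>>COC[n:5]1[c:9](C)[n:3][n:6][c:2]1C`? As drawn, from left to right, this step is a ring closure of an N-imidoyl nitrile imine to a 4H-1,2,4-triazole. You have one bond to make, C9-N5, and as drawn none to break. What does the left side look like? It is an open chain: N5 carries a methoxymethyl group and a double bond to C2, C2 carries a methyl group and a single bond to N6, N6 holds the negative formal charge, and N3, bonded to N6, holds the positive one and a triple bond to C9, which carries the other methyl group. Where do the ends of that chain meet? C9-N5 forms between them, and a five-membered ring closes from N5, C9, N3, N6 and C2. What happens to the bonds around it? Write the product with localised bonds: N6-C2 rises to a double bond, C2-N5 drops to a single bond, and C9-N3 drops from a triple to a double bond. Both formal charges are gone in the product. The barriers told here are electronic energies, all at B3LYP-D3(BJ)/def2-SVP; every barrier is taken from the reactant at its lowest located minimum; a solvent model enters by single points alone, on the geometries optimised in the gas phase. This step's barrier stands at 4.7 kcal/mol in the gas phase and at 6.1 kcal/mol in a conductor-like polarizable continuum model of acetonitrile; the shift with the change of medium is +1.4 kcal/mol. Among the steps counted for the class, 44 in all, the same change of medium shifts the barrier by +0.9 kcal/mol in the median, and by +0.3 kcal/mol to +1.4 kcal/mol in eight of ten; this step is one of the counted; it lies at the upper edge of that span. Should a further step of the class come up, to get the barrier in the conductor-like model of acetonitrile, add 0.9 kcal/mol to the one in the gas phase, the margin being 0.6 kcal/mol, the farthest that the span runs from its median; what the margin covers is the shift's spread among the counted steps, not a model's error; more than half of the median shift is margin here (0.6 kcal/mol of 0.9 kcal/mol): the direction carries to a further step, the size much less so. With this step's own numbers the rule reads 4.7 kcal/mol plus 0.9 kcal/mol, or 5.6 kcal/mol, beside 6.1 kcal/mol computed in the conductor-like model of acetonitrile, and that leaves 0.5 kcal/mol, inside the margin; without the 0.9 kcal/mol of the rule the gap is 1.4 kcal/mol.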